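A: Take the step `CO[C:1](=O)[C@@:6]1(C)[CH:3]=[CH:8][C:7](C2CCC2)=[CH:4]1>>CO[C:1](=O)[C@@H:3]1[C:6](C)=[CH:4][C:7](C2CCC2)=[CH:8]1`. C1-C3 forms and C1-C6 breaks.

B: What is C1?

A: C1 is the carbonyl carbon of the ester group. The ring is five-membered. C6 carries the ester group and a methyl group, and C7 carries the cyclobutyl group.

B: And the bonds of the ring?

A: C6-C4 rises to a double bond and C8-C7 rises to a double bond. C3-C8 drops to a single bond and C7-C4 drops to a single bond.

A: As drawn, from left to right, this step is a [1,5]-sigmatropic shift of an acyl group around a cyclopentadiene ring.

B: How high is the saddle point on the way, and which of its numbers deserves the name barrier?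

A: Start from one convention: energies are given in electronic energy at ωB97M-V/def2-TZVP//B3LYP-D3(BJ)/def2-SVP in the gas phase, unless something else is named, and a barrier is counted from the reactant at its lowest located minimum. The calculation gives a barrier of 31.2 kcal/mol in electronic energy above the reactant at its lowest located minimum at ωB97M-V/def2-TZVP//B3LYP-D3(BJ)/def2-SVP in the gas phase.

B: That is the bare electronic energy. What happens with zero-point energy?

A: With it, the step has a barrier of 29.7 kcal/mol in electronic energy with zero-point energy above the reactant at its lowest located minimum at ωB97M-V/def2-TZVP//B3LYP-D3(BJ)/def2-SVP in the gas phase.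

B: And the enthalpy of activation?

A: That is the difference in heat content at constant pressure between the saddle point and the reactant. Here the step shows a barrier of 29.6 kcal/mol in enthalpy above the reactant at its lowest located minimum at ωB97M-V/def2-TZVP//B3LYP-D3(BJ)/def2-SVP in the gas phase.

B: What comes next?

A: The harmonic treatment yields a barrier of 29.9 kcal/mol in free energy (harmonic, 1 atm) above the reactant at its lowest located minimum at ωB97M-V/def2-TZVP//B3LYP-D3(BJ)/def2-SVP in the gas phase.

B: The low modes?

A: Treated after Grimme, they yield a barrier of 29.8 kcal/mol in free energy (low modes after Grimme, 1 atm) above the reactant at its lowest located minimum at ωB97M-V/def2-TZVP//B3LYP-D3(BJ)/def2-SVP in the gas phase.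

B: And the standard state?

A: The other standard state gives a barrier of 29.9 kcal/mol in free energy (harmonic, 1 M) above the reactant at its lowest located minimum at ωB97M-V/def2-TZVP//B3LYP-D3(BJ)/def2-SVP in the gas phase. With the low modes treated after Grimme, it gives a barrier of 29.8 kcal/mol in free energy (low modes after Grimme, 1 M) above the reactant at its lowest located minimum at ωB97M-V/def2-TZVP//B3LYP-D3(BJ)/def2-SVP in the gas phase.

B: Keep the geometries and change the method. What comes out?

A: On the geometries optimised at B3LYP-D3(BJ)/def2-SVP, the saddle point's and those of the minima on both sides, the barrier in electronic energy above the reactant at its lowest located minimum in the gas phase comes to 28.3 kcal/mol at B3LYP-D3(BJ)/def2-SVP, 28.7 kcal/mol at B3LYP-D3(BJ)/6-31G(d), 31.1 kcal/mol at ωB97X-D/6-311+G(d,p), 29.7 kcal/mol at ωB97X-D/def2-SVP and 31.2 kcal/mol at ωB97M-V/def2-TZVP.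

B: And each against the geometry's own level?

A: Taking each in turn, going from B3LYP-D3(BJ)/def2-SVP to B3LYP-D3(BJ)/6-31G(d)//B3LYP-D3(BJ)/def2-SVP, in electronic energy in the gas phase, moves the barrier, counted from the reactant at its lowest located minimum, by 0.4 kcal/mol, which counts as about the same. Then, going from B3LYP-D3(BJ)/def2-SVP to ωB97X-D/def2-SVP//B3LYP-D3(BJ)/def2-SVP, in electronic energy in the gas phase, raises the barrier, counted from the reactant at its lowest located minimum, by 1.4 kcal/mol. And going from B3LYP-D3(BJ)/def2-SVP to ωB97X-D/6-311+G(d,p)//B3LYP-D3(BJ)/def2-SVP, in electronic energy in the gas phase, raises the barrier, counted from the reactant at its lowest located minimum, by 2.8 kcal/mol.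

B: What does a continuum medium do?

A: Taking one model at a time, going from the gas phase to a conductor-like polarizable continuum model of toluene at B3LYP-D3(BJ)/def2-SVP, in electronic energy, moves the barrier, counted from the reactant at its lowest located minimum, by 0.0 kcal/mol, which counts as about the same. Next, going from the gas phase to the SMD (solvation model based on density) continuum model of toluene at B3LYP-D3(BJ)/def2-SVP, in electronic energy, moves the barrier, counted from the reactant at its lowest located minimum, by 0.0 kcal/mol, which counts as about the same. Then, going from the gas phase to a conductor-like polarizable continuum model of acetonitrile at B3LYP-D3(BJ)/def2-SVP, in electronic energy, moves the barrier, counted from the reactant at its lowest located minimum, by 0.1 kcal/mol, which counts as about the same. And going from the gas phase to the SMD (solvation model based on density) continuum model of acetonitrile at B3LYP-D3(BJ)/def2-SVP, in electronic energy, moves the barrier, counted from the reactant at its lowest located minimum, by 0.1 kcal/mol, which counts as about the same.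

B: Where does the step lead?

A: The step has a -3.7 kcal/mol reaction energy in electronic energy between the minima at the two ends of the path at B3LYP-D3(BJ)/def2-SVP in the gas phase. It also shows a -2.8 kcal/mol reaction energy in electronic energy between the minima at the two ends of the path at ωB97M-V/def2-TZVP//B3LYP-D3(BJ)/def2-SVP in the gas phase.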